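Look at `C[C:1]1=[CH:11]O[CH:5](O)[NH:7]1>>C[C:1]1=[NH+:7][C-:5](O)O[CH2:11]1` and then at `N[C:3](=O)/[C:2](O)=[N:12]/O>>[H]/[O+]=[C-:2]/[N:12](O)[C:3](N)=O`: from here on you and I call them the first reaction and the second reaction.

Begin with the first reaction. What goes in? A single molecule, `C[C:1]1=[CH:11]O[CH:5](O)[NH:7]1`. It is a ring of five atoms, with one oxygen and one nitrogen among them. Walk round it with me. C1 carries a methyl group and is joined by a double bond to C11. C11 bears one hydrogen and is bonded to the ring oxygen. That oxygen leads on to C5, C5 is bonded to N7, and N7, which carries a hydrogen of its own, closes the ring at C1. C5 is the busy corner: besides its two ring neighbours it holds a hydroxyl group and the hydrogen H5.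

Which bonds change? C5-H5 breaks, and C11-H5 forms. You see where the hydrogen goes: it leaves the carbon that stands between oxygen and nitrogen and lands on the carbon at the other side of the ring oxygen. C5 and C11 share no bond with each other; the ring oxygen stands between them. C11 takes on a second hydrogen, and C1-C11 drops to a single bond. What is there at the end that was absent at the start? Read it off `C[C:1]1=[NH+:7][C-:5](O)O[CH2:11]1`. The ring stays closed, with the same five members. C11 is now a methylene group. The double bond is drawn from C1 to N7, N7 carries a formal positive charge, and C5, left with its hydroxyl group, the ring oxygen and N7, carries a formal negative charge.

How high is the barrier to this hydrogen shift? You need the conventions ahead of any number.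

All barriers here stand at ωB97M-V/def2-TZVP on geometries from B3LYP-D3(BJ)/def2-SVP in the gas phase; each barrier is counted from the minimum at the reactant end of the path. Temperature 298.15 K; zero-point and thermal terms from the frequencies at B3LYP-D3(BJ)/def2-SVP. From electronic energy to free energy, the first reaction's barrier in kcal/mol reads 70.0, 65.9 (zero-point energy added), 65.8 (enthalpy), 66.1 (free energy, harmonic, 1 atm), 66.0 (free energy, low modes after Grimme, 1 M).

Now the second reaction. What goes in? Again a single molecule, `N[C:3](=O)/[C:2](O)=[N:12]/O`, this time an open chain. C3 is the carbon of a carboxamide group: it holds a carbonyl oxygen and an amino group, and its remaining bond goes to C2. C2 bears a hydroxyl group and is joined by a double bond to N12. N12 bears a hydroxyl group too. Which bonds change? C2-C3 breaks, and C3-N12 forms. The whole carboxamide group, held by its carbon C3, moves from C2 to the neighbouring atom N12. What does the end look like? In `[H]/[O+]=[C-:2]/[N:12](O)[C:3](N)=O` you find N12 with three single bonds: to its hydroxyl oxygen, to C3 and to C2. C2 is left with two neighbours. It is drawn with a double bond to its oxygen, which still holds its hydrogen and now carries a formal positive charge, and C2 itself carries a formal negative charge.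

The barrier of the second reaction, kind by kind, in kcal/mol: 67.8 (electronic energy), 65.7 (with zero-point energy), 65.7 (enthalpy), 65.9 (free energy, harmonic, 1 atm), 65.8 (free energy, low modes after Grimme, 1 M).

Put the two drawings next to each other. Where are they alike? Each starts from one molecule and ends with one molecule made of the same atoms, connected differently. In each, one bond breaks and one bond forms, and the group that moves stays within its molecule. Each product is drawn with a formal negative charge on a carbon that bears an oxygen, and with a formal positive charge on a heteroatom next to that carbon. Where are they unlike? In several places. One runs inside a ring that stays closed, the other along an open chain. In one a hydrogen atom moves from carbon to carbon; in the other a carboxamide group moves from carbon to nitrogen. The positive charge stands on nitrogen in one product and on oxygen in the other. One starting molecule has a methyl group, while in the other every hydrogen sits on nitrogen or oxygen.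

Now take the two side by side: one or more of the bonds that form or break in the first reaction end at a hydrogen atom, in the second reaction none does; both start from one molecule and end as one. What does zero-point energy do to each barrier? In the calculation, adding zero-point energy moves the first reaction's barrier by -4.1 kcal/mol and the second reaction's by -2.1 kcal/mol: the first reaction's step is the lower by 2.0 kcal/mol. And the step from enthalpy to free energy? Here going from enthalpy to free energy (harmonic, 1 atm) moves the first reaction's barrier by +0.3 kcal/mol and the second's by +0.2 kcal/mol: about the same step in both. How do the two zero-point steps sit among computed reactions of their own kind? The first reaction's zero-point step, -4.1 kcal/mol, lies between the first and the last tenth of the 2,900 computed reactions from one molecule with a hydrogen among the atoms whose bonds form or break: median -3.7 kcal/mol, first and last tenth -5.5 kcal/mol and -2.6 kcal/mol. Likewise, the second reaction's zero-point step, -2.1 kcal/mol, lies between the first and the last tenth of the 4,051 computed reactions from one molecule with no hydrogen among the atoms whose bonds form or break: median -1.8 kcal/mol, first and last tenth -3.3 kcal/mol and -0.8 kcal/mol. What about the standard state?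

Moving the standard state from 1 atm to 1 M leaves both free-energy barriers as they are: in each reaction one species goes in and one saddle point comes out.

Which barrier stands on top, and by what gap? Computed, the first reaction's barrier is the higher in both: by 2.2 kcal/mol in electronic energy and by 0.2 kcal/mol in free energy (low modes after Grimme, 1 M), a gap narrower by 2.0 kcal/mol. One further fact for your notes: the zero-point step is the lower where a hydrogen is among the atoms whose bonds form or break, as in 81 of 100 pairs of this kind.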